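`CN(C)[C:9](=[CH2:8])[O:4][CH2:3]/[CH:6]=[CH:5]/C(F)F`

Notes to self on what "the barrier" means for this rearrangement. The ring in which the bonds change runs C8, C9, O4, C3, C6, C5: six atoms, closed at the transition state in a chair. The whole step is `CN(C)[C:9](=[CH2:8])[O:4][CH2:3]/[CH:6]=[CH:5]/C(F)F>>CN(C)[C:9]([CH2:8][C@@H:5](C(F)F)[CH:6]=[CH2:3])=[O:4]`.

Reading the drawn structures: C8-C5 forms and O4-C3 breaks. Around the ring, C9-O4 rises to a double bond and C3-C6 rises to a double bond. C8-C9 drops to a single bond, and C6-C5 drops to a single bond. The dimethylamino group stands on C9 and the difluoromethyl group on C5. There is one molecule on each side, so no complex of two partners comes into the count.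

Questions for later me: how high is the saddle point? Which number do I quote when somebody asks for the barrier? How does the number move with the kind of energy, and with the place from which I count?

Convention before anything else: energies are given in electronic energy at ωB97M-V/def2-TZVP//B3LYP-D3(BJ)/def2-SVP in the gas phase, unless something else is named, and a barrier is counted from the reactant at its lowest located minimum. In that convention the chair saddle point has a barrier in electronic energy above the reactant at its lowest located minimum at ωB97M-V/def2-TZVP//B3LYP-D3(BJ)/def2-SVP in the gas phase that comes to 25.3 kcal/mol.

Now the kinds of energy, one at a time. With the vibrational ground level included, going from electronic energy to electronic energy with zero-point energy at B3LYP-D3(BJ)/def2-SVP in the gas phase moves the barrier, counted from the reactant at its lowest located minimum, by 1.0 kcal/mol, which counts as about the same. Next step along, going from electronic energy to enthalpy at B3LYP-D3(BJ)/def2-SVP in the gas phase lowers the barrier, counted from the reactant at its lowest located minimum, by 1.4 kcal/mol. The resulting value is a barrier in enthalpy above the reactant at its lowest located minimum at ωB97M-V/def2-TZVP//B3LYP-D3(BJ)/def2-SVP in the gas phase that comes to 23.9 kcal/mol. Then comes the harmonic free energy, where going from electronic energy to free energy (harmonic, 1 atm) at B3LYP-D3(BJ)/def2-SVP in the gas phase moves the barrier, counted from the reactant at its lowest located minimum, by 0.5 kcal/mol, which counts as about the same. With the other treatment of the soft vibrations, going from electronic energy to free energy (low modes after Grimme, 1 atm) at B3LYP-D3(BJ)/def2-SVP in the gas phase moves the barrier, counted from the reactant at its lowest located minimum, by 0.1 kcal/mol, which counts as about the same.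

What about the starting point of the count? The path from the saddle point back toward the reactant ends in a minimum of its own, and the calculation finds from there a barrier in electronic energy above the minimum at the reactant end of the path at ωB97M-V/def2-TZVP//B3LYP-D3(BJ)/def2-SVP in the gas phase that comes to 24.0 kcal/mol.

Last item is the standard state. For a free energy of dissolved species the standard state is a fixed reference concentration of every solute, set in place of the reference pressure used for a gas. On that molar reference the same saddle point carries a barrier in free energy (harmonic, 1 M) above the reactant at its lowest located minimum at ωB97M-V/def2-TZVP//B3LYP-D3(BJ)/def2-SVP in the gas phase that comes to 25.8 kcal/mol.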